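The forecaster thought first of a four-membered ring coming apart. The starting ketone is `C[C@H]1OCC1=O`, and with labels on the reacting atoms it reads `C[C@H]1[O:1][CH2:7][C:3]1=O`. O1 and C3 are both joined to the ring methylene carbon C7, and C3 carries the carbonyl oxygen. In the product, `C[C@@H]([O+:1]=[CH-:7])[CH:3]=O`, the ring is open. C7-C3 breaks, C7-H7 breaks, and C3-H7 forms, so H7 moves from one carbon to its neighbour and the three reacting atoms make a three-membered ring at the saddle point. C3 ends as an aldehyde carbon, and C7 is left with one hydrogen and its bond to O1, drawn with formal charges on both atoms.

The forecaster reasoned that opening the ring would help the cleavage. It reasoned that the carbonyl group should take up electron density as the ring bond stretched, and that C3 should accept the migrating hydrogen easily. The oxygen next to C7 was expected to steady the carbon left behind. To the forecaster, making such a carbon centre while cutting a carbon-carbon bond would still be costly. The forecaster concluded that the product should lie above the reactant, and that the transition state should therefore look like the product. It expected the ring bond to be largely broken there, and it expected the hydrogen to be past the midpoint of its transfer. The old bond to hydrogen should then be stretched and the new one should already be short. For the barrier the forecaster assumed the size of other fragmentations of this kind, which it thought would be eased somewhat by the ring, the carbonyl group and the oxygen.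

Now the geometry. The starting ring has C7-C3 measuring 1.53 Å at the reactant end of the path and C7-H7 measuring 1.11 Å. At the saddle point the calculation gives lengths of 1.15 Å for C3-H7 and 2.02 Å for C7-H7 and 1.77 Å for C7-C3 at the transition state. For comparison, the finished aldehyde has C3-H7 measuring 1.12 Å at the product end of the path.

How far each bond has gone is a question of bond orders; the charges are IAO charges and the bond orders are of Wiberg's kind, in the IAO basis, at B3LYP-D3(BJ)/def2-SVP. The calculation finds that C7-H7 has covered 91% of the way to its product bond order at the transition state, and that C3-H7 has covered 89% of the way to its product bond order. The ring bond is another matter: C7-C3 has covered 34% of the way to its product bond order. On the sequence, along the path C7-C3 lags behind C7-H7, and along the path the bonds change in one stage. The bond from oxygen to C7 takes part too, and the calculation gives a bond order of 1.49 for O1-C7 at the transition state.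

What does this cost? For the energies, the level is ωB97M-V/def2-TZVP//B3LYP-D3(BJ)/def2-SVP in the gas phase and the energies are given in electronic energy, unless something else is named; a barrier is counted from the minimum at the reactant end of the path. The calculation gives a barrier of 64.4 kcal/mol in electronic energy above the minimum at the reactant end of the path at ωB97M-V/def2-TZVP//B3LYP-D3(BJ)/def2-SVP in the gas phase. The open-chain product comes with a reaction energy of 50.6 kcal/mol in electronic energy between the minima at the two ends of the path at ωB97M-V/def2-TZVP//B3LYP-D3(BJ)/def2-SVP in the gas phase.

That leaves the guesses, one by one. On the height of the climb, the blind forecast of 65.0 kcal/mol for the barrier in electronic energy above the minimum at the reactant end of the path at ωB97M-V/def2-TZVP//B3LYP-D3(BJ)/def2-SVP in the gas phase came out 0.6 kcal/mol too high, which counts as a hit. On the character of the saddle point, the blind forecast that the transition state would be late holds: this is a late transition state. On the bond from C7 to the moving hydrogen, the blind forecast of 1.40 Å for C7-H7 at the transition state came out 0.62 Å too short. On the ring bond, the forecast of 2.05 Å for C7-C3 came out 0.28 Å too long.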